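The bonds to be made and broken, named by their atom labels, are read from the reaction as drawn: `[CH2:1]=[S+:4][O-:3].COC(=O)[C:9]#[C:5]C(F)(F)F>>COC(=O)[C:9]1=[C:5](C(F)(F)F)[CH2:1][S:4][O:3]1`. The step drawn here, read from left to right, is a 1,3-dipolar cycloaddition of a sulfine (a thiocarbonyl oxide) to an alkyne. The sulfine `[CH2:1]=[S+:4][O-:3]` is a chain of three atoms: the methylene carbon C1, the sulfur S4 in the middle with a formal positive charge, and the oxygen O3 at the other end with a formal negative charge. C1 carries two hydrogens and is doubly bonded to S4. The alkyne `COC(=O)[C:9]#[C:5]C(F)(F)F` has a triple bond between C5 and C9. C5 bears a trifluoromethyl group, and C9 bears a methyl ester group, attached through its carbonyl carbon. The bonds to be made are C1-C5 and O3-C9, and no drawn connection between atoms is broken. C1-S4 drops to a single bond. C5-C9 is a double bond in the product `COC(=O)[C:9]1=[C:5](C(F)(F)F)[CH2:1][S:4][O:3]1`, a five-membered ring in which O3 links S4 to C9 and C1 links S4 to C5. Neither S4 nor O3 carries a formal charge in that ring. A barrier is counted from the separated molecules; the structures are the gas-phase ones throughout, and a solvent model is laid on them in single-point calculations; every barrier here is an electronic energy at B3LYP-D3(BJ)/def2-SVP. The barrier of this step is 5.0 kcal/mol in the gas phase, 5.7 kcal/mol in a conductor-like polarizable continuum model of toluene; that makes a shift of +0.7 kcal/mol. Looking at all 695 counted steps of this class, the median of the shifts is +1.7 kcal/mol, and +0.9 kcal/mol to +2.3 kcal/mol is the span of eight in ten; this step, itself counted, lies below that span. As for a further step of this class, add 1.7 kcal/mol to its barrier in the gas phase to estimate the one in the conductor-like model of toluene; the margin that goes with the estimate is 0.8 kcal/mol, the span's greatest distance from the median; such a margin leaves the continuum model's own error aside. Worked through for this step, 5.0 kcal/mol plus 1.7 kcal/mol equals 6.7 kcal/mol; the calculation in the conductor-like model of toluene gives 5.7 kcal/mol, so that 1.0 kcal/mol lies between the two, outside the margin; the barrier in the gas phase, left as it is, lies 0.7 kcal/mol from the value computed in the conductor-like model of toluene: nearer than the rule's estimate. A basis as small as def2-SVP describes oxidised sulfur poorly. On the same geometries the more reliable ωB97M-V/def2-TZVP gives this step a gas-phase barrier of 15.3 kcal/mol.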